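We begin at the reactant end of the path, with the whole change written out on the board: `C#C[C:4](=O)[NH:7][CH2:6][C:3]#C>>[NH:7]=[CH2:6].C#C[C:4](=O)[C:3]#C`.

Let us read the left side along its chain, slowly. C4 is a carbonyl carbon; it carries a carbon-carbon triple bond on one side and N7 on the other, and N7 holds one hydrogen. N7 is bonded to the methylene carbon C6, and C6 is bonded to C3, which is one end of another carbon-carbon triple bond. So one chain of atoms holds a triple bond at each of its two ends, with the carbonyl group, the nitrogen and the methylene carbon between them.

Now the right side. Two molecules stand there. In one of them, C3 is bonded directly to C4, so the carbonyl carbon carries both triple bonds. The other holds N7 and C6 with their hydrogens, joined by a double bond.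

Laying the two sides over each other, we see what has to happen. C4-C3 forms. C6-C3 breaks, and N7-C4 breaks. C6-N7 rises to a double bond. In the calculation the reacting atoms C3, C4, N7 and C6 make up a ring of four atoms at the transition state.

That leaves us with questions on the board. How high does the path climb to that ring? Where along the stretch of changing bonds does the transition state lie? Do the bonds change together, or one after the other?

We fix our terms here: what follows is electronic energy at B3LYP-D3(BJ)/def2-SVP in the gas phase wherever nothing else is named, with each barrier counted from the minimum at the reactant end of the path. Likewise, bond orders are Wiberg bond orders in the IAO basis and charges are IAO charges.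

Our eye goes to three distances in the chain: the gap C4-C3 and the bonds C6-C3 and N7-C4. 2% into the stretch of the path in which the bonds change, the electronic energy at B3LYP-D3(BJ)/def2-SVP in the gas phase stands at 41.6 kcal/mol above the minimum at the reactant end of the path; C4-C3 is 2.63 Å long (bond order 0.01), C6-C3 is 1.57 Å long (0.95), N7-C4 is 1.39 Å long (1.09).

We walk on up the path, and the question now is how high its top stands. The crest comes out as a 91.7 kcal/mol barrier in electronic energy above the minimum at the reactant end of the path at B3LYP-D3(BJ)/def2-SVP in the gas phase. Right beside it stands a 92.7 kcal/mol barrier in electronic energy above the minimum at the reactant end of the path at ωB97M-V/def2-TZVP//B3LYP-D3(BJ)/def2-SVP in the gas phase.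

Where on the stretch does that crest lie? The transition state comes at 51% of the stretch of the path in which the bonds change, and judged by how far the bond changes have come, the transition state is central. Does the path break into stages? The path has a single stage. And the bonds, do they go together or one after the other? Along the path C6-C3 changes before C4-C3, and along the path C6-C3 changes before N7-C4. Bond by bond, C6-C3 is half changed at 23% of the stretch of the path in which the bonds change, C4-C3 is half changed at 60% of that stretch, and N7-C4 is half changed at 67% of that stretch.

We go on over the crest. The place to watch now is the new contact between C3 and C4, and with it the link from C4 to N7. 74% into the stretch of the path in which the bonds change, the electronic energy at B3LYP-D3(BJ)/def2-SVP in the gas phase stands at 78.4 kcal/mol above the minimum at the reactant end of the path; C4-C3 is 1.77 Å long (bond order 0.76), C6-C3 is 2.63 Å long (0.03), N7-C4 is 1.74 Å long (0.51). The point at 74% of that stretch is not the path's end: its energy stands 40.9 kcal/mol above the minimum at the product end of the path. The whole reaction carries a 37.5 kcal/mol reaction energy in electronic energy between the minima at the two ends of the path at B3LYP-D3(BJ)/def2-SVP in the gas phase.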